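`O=[C:7]=[CH:2]F.FC[CH:6]=[O:3]`

C2-C6 and C7-O3 are the bonds to be made, and `O=[C:7]=[CH:2]F.FC[CH:6]=[O:3]>>O=[C:7]1[C@H:2](F)[C@@H:6](CF)[O:3]1` carries the labels for them. The step drawn here, read from left to right, is a [2+2] cycloaddition of a ketene with a carbonyl compound to a beta-lactone.

What does each molecule bring to the step? Fluoroketene is the ketene here. Its heavy atoms form an unbranched chain, with C7 in the middle of the cumulated part: C7 carries two double bonds, one to an unlabelled oxygen and one to C2, and it bears no other atom. C2 bears one fluorine and one hydrogen. Fluoroacetaldehyde is the carbonyl compound. C6 is its carbonyl carbon, double-bonded to O3, and it bears one hydrogen and a fluoromethyl group. O3 has no other bond.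

Which atoms pair up? The new carbon-carbon bond, C2-C6, joins the fluorinated carbon of the ketene to the carbonyl carbon of the aldehyde. The new carbon-oxygen bond, C7-O3, joins the central carbon of the ketene to the aldehyde oxygen.

What becomes of the bonds already present? None of them is drawn as broken. C2-C7 drops to a single bond, and C6-O3 drops to a single bond. The double bond from C7 to the unlabelled oxygen is drawn on both sides of the arrow.

What is new in the product? A four-membered ring closes through C7, C2, C6 and O3. C7 is now the carbonyl carbon of a cyclic ester, bonded to O3 within the ring. C2 and C6 are neighbouring ring atoms and are drawn as stereocentres, with fluorine on C2 and the fluoromethyl group on C6.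

The geometries come from B3LYP-D3(BJ)/def2-SVP; the barriers, electronic energies in the gas phase, count from the separated molecules. This step's barrier is 12.6 kcal/mol at B3LYP/def2-SVP and 8.7 kcal/mol at B3LYP-D3(BJ)/def2-SVP: it moves by -3.9 kcal/mol. The class's own record, 357 steps computed alike: a median move of -5.8 kcal/mol, eight of ten from -7.6 kcal/mol to -4.4 kcal/mol: this step lies over the upper end of that span. In eight of ten or more of these steps the class's median, added to the barrier at B3LYP/def2-SVP, gave the barrier at B3LYP-D3(BJ)/def2-SVP to within 1.8 kcal/mol: on a next step of the class computed alike allow for that much. For this step the sum is 6.8 kcal/mol and the barrier at B3LYP-D3(BJ)/def2-SVP 8.7 kcal/mol: 1.9 kcal/mol apart, outside the allowance.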